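`FC(F)[C@@:9]12O[C@@H:1]([CH:4]=[CH:6]1)[C:8](C(F)(F)F)=[C:7]2C(F)(F)F>>FC(F)[c:9]1o[cH:1][c:8](C(F)(F)F)[c:7]1C(F)(F)F.[CH:6]#[CH:4]`

`Fc1cccc([C@:9]23O[C@H:1]([CH:4]=[CH:6]2)[C:8](C(F)(F)F)=[C:7]3C(F)(F)F)c1>>Fc1cccc(-[c:9]2o[cH:1][c:8](C(F)(F)F)[c:7]2C(F)(F)F)c1.[CH:6]#[CH:4]`

The two reactions drawn here belong to one class: read from left to right, each is a retro-Diels-Alder loss of an alkyne from a 7-oxanorbornadiene to a furan.

The difluoromethyl member and the 3-fluorophenyl member differ at a single position: C9 bears a difluoromethyl group in the one and a 3-fluorophenyl group in the other. The remainder of the two reactants is drawn alike. Each reactant is a bicyclic ether, a six-membered carbon ring with one oxygen bridge across it. The ring atoms run C1, C4, C6, C9, C7, C8, and the oxygen links the bridgeheads C1 and C9. C1 carries a hydrogen. C4 and C6 each carry a hydrogen and are joined by a double bond. C7 and C8 are joined by a second double bond, and each of them bears a trifluoromethyl group. In both reactions two bonds break, C9-C6 and C1-C4, and this detaches the unit of C4 and C6. C4-C6 rises to a triple bond. The ring that remains holds the oxygen, C1, C8, C7 and C9. In it, C9-C7 rises to a double bond, C8-C1 rises to a double bond, and C7-C8 drops to a single bond. The varied group stands directly on a reacting atom, one that loses a bond. The products are acetylene, common to both reactions, and a furan with the varied group on C9, trifluoromethyl groups on C7 and C8, and a hydrogen on C1.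

The energies at both levels rest on the geometries optimised at B3LYP-D3(BJ)/def2-SVP; a barrier means, for both members, the height above the reactant at its lowest located minimum; the kind of energy and the medium stay the same throughout: electronic energy, in the gas phase; which barrier is the lower is said only for gaps over 1.0 kcal/mol.

At B3LYP/def2-SVP one finds a barrier of 37.2 kcal/mol for the difluoromethyl member and of 34.1 kcal/mol for the 3-fluorophenyl member, a gap of 3.1 kcal/mol with the 3-fluorophenyl member as the lower.

The difluoromethyl member comes to a barrier of 37.0 kcal/mol at B3LYP-D3(BJ)/def2-SVP, the 3-fluorophenyl member to one of 34.0 kcal/mol: the two lie 3.0 kcal/mol apart, and the 3-fluorophenyl member has the lower barrier.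

The change from B3LYP/def2-SVP to B3LYP-D3(BJ)/def2-SVP moves the difluoromethyl member's barrier by -0.2 kcal/mol and the 3-fluorophenyl member's by -0.1 kcal/mol; taken as the 3-fluorophenyl member's barrier less the difluoromethyl member's, the gap is -3.1 kcal/mol at B3LYP/def2-SVP and -3.0 kcal/mol at B3LYP-D3(BJ)/def2-SVP, a move of 0.1 kcal/mol.

With 202 pairs of 157 reactions of this class counted, 0.4 kcal/mol is the median size of a barrier's move and 0.2 kcal/mol that of a gap's; eight of ten gaps move by 0.4 kcal/mol or less; among the 92 pairs with a called gap at B3LYP/def2-SVP the order is the same at B3LYP-D3(BJ)/def2-SVP for 88, the other way round for none and too close to call for 4; this pair is one of those counted.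

If a further pair of this class is in question, take the gap at B3LYP/def2-SVP as the estimate of the gap at B3LYP-D3(BJ)/def2-SVP, usually to within 0.4 kcal/mol; the barriers themselves move at least twice as far: 0.4 kcal/mol in the median against 0.2 kcal/mol; these numbers are on the change of level alone, not on how true either level is.

For this pair the gap's move is 0.1 kcal/mol: within the 0.4 kcal/mol that covers eight cases of ten; the 3-fluorophenyl member has the lower barrier at B3LYP/def2-SVP and at B3LYP-D3(BJ)/def2-SVP alike: the order holds.

How often such an estimate holds was counted on some computed cases of the class; for further cases it may hold less often.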